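Picture the forecaster in front of `C=[C:9]([C:6](N)=O)[C@@H:2](C)[OH:4]`, knowing only that it falls apart into `C=[C:9]=[CH:2]C` and `N[C:6](=O)[OH:4]`. Its first thought was of a ring: the forecaster pictured a four-centre fragmentation in which everything would happen in a single event. You can read the bookkeeping off the drawn structures yourself. The amide carbon C6 sits on the alkene carbon C9, and the hydroxyl oxygen O4 sits on the neighbouring carbon C2. In the products C6 is attached to O4. So C6-O4 forms, C6-C9 breaks, C2-O4 breaks, and C2-C9 rises to a double bond. The four atoms C6, C9, C2 and O4 close the ring of the transition state.

How costly should such a ring be? The forecaster reasoned that four-centre shifts would be intrinsically expensive. It thought, though, that several features would ease this one. The migrating carbon is a carbonyl carbon, and the forecaster argued that its pi system could overlap with the lone pairs on O4 in a roughly in-plane manner. The forecaster assumed that the amino group would make C6 a polarisable centre. Against that, the forecaster judged that the oxygen would be a poor leaving group with no proton donor at hand. It expected a cumulene to be an uncomfortable product as well. Weighing these, the forecaster concluded that the barrier should lie under that of a nonpolar four-centre shift, yet beyond reach at room temperature.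

And where on the path would the saddle point sit? The forecaster reasoned that the overall change should be roughly thermoneutral, so it expected a central transition state. Both carbon-oxygen distances were expected to be stretched beyond single-bond length, and the breaking C2-O4 was expected to be slightly longer than the forming C6-O4.

Now to the optimised structures, and you begin with geometry. The bond to be made is C6-O4. At the saddle point the calculation finds C6-O4 at 1.57 Å at the transition state, on its way to C6-O4 at 1.36 Å at the product end of the path. The blind forecast of 1.95 Å for C6-O4 at the transition state is 0.38 Å longer than the calculated value. What about the oxygen's old partner? That bond starts out as C2-O4 at 1.41 Å at the reactant end of the path, and the saddle point has C2-O4 at 2.14 Å at the transition state. On this distance, the forecast of 2.05 Å for C2-O4 is 0.09 Å shorter than the calculated value and counts as a hit. The third bond of the ring, for completeness, goes from C6-C9 at 1.51 Å at the reactant end of the path to C6-C9 at 1.75 Å at the transition state.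

Lengths tell you where the atoms are; how much bonding is left between them is a separate question. A word on definitions: the bond orders are of Wiberg's kind, in the IAO basis and the charges are IAO charges, at B3LYP-D3(BJ)/def2-SVP. In those terms, C6-O4 stands at 65% of its change in bond order at the transition state, and C2-O4 stands at 74% of its change in bond order. The carbon-carbon bond has its own figure: C6-C9 stands at 41% of its change in bond order. You can set the two breaking bonds side by side, where the bond order of C2-O4 at the transition state, 0.25, is smaller than that of C6-C9, 0.58. Over the whole ring, the three forming and breaking bonds have made 60% of their change in bond order on average at the transition state. As to the position of the saddle point, the blind forecast that the transition state would be central does not hold: this is a late transition state.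

How high is the climb? The convention comes before the number: barriers are counted from the minimum at the reactant end of the path; unless something else is named they are given in electronic energy, in the gas phase, at M06-2X/def2-TZVP//B3LYP-D3(BJ)/def2-SVP. The products end of the path gives you a 17.5 kcal/mol reaction energy in electronic energy between the minima at the two ends of the path at M06-2X/def2-TZVP//B3LYP-D3(BJ)/def2-SVP in the gas phase. At this level, and between these minima, the reaction is more uphill than the roughly thermoneutral change that the forecaster expected. For the step itself the computed result is an 86.7 kcal/mol barrier in electronic energy above the minimum at the reactant end of the path at M06-2X/def2-TZVP//B3LYP-D3(BJ)/def2-SVP in the gas phase. Set against that value, the blind forecast of 50.0 kcal/mol for the barrier in electronic energy above the minimum at the reactant end of the path at M06-2X/def2-TZVP//B3LYP-D3(BJ)/def2-SVP in the gas phase lies 36.7 kcal/mol under the calculated value.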